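`Fc1ccccc1[C:2]#[N+:4][O-:3].C/[CH:1]=[CH:6]/C=O`

I start with the ring. Five atoms take part: C1, C2, N4, O3, C6. Three come from `[O-:3][N+:4]#[C:2]c1ccccc1F`, namely C2, N4 and O3 in a row. Two come from `C/[CH:1]=[CH:6]/C=O`, the alkene carbons C1 and C6. C1 carries the methyl group. C6 carries the aldehyde group. C2 carries the fluorophenyl ring.

Now the bonds. C2-C1 forms. O3-C6 forms. That closes the ring of `C[C@H:1]1[C:2](c2ccccc2F)=[N:4][O:3][C@@H:6]1C=O`. C1-C6 drops to a single bond. The triple bond between C2 and N4 is drawn as a double bond in the product. The formal charges on N4 and O3 are gone in the product. At the saddle point the reacting atoms make a ring of five, and the aldehyde's carbonyl group is s-cis to the reacting C1-C6 double bond.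

That is the step. How high is the barrier? And what does that word count? From which zero do I start? Which level do I ask?

I fix a convention before any energy: unless something else is named, an energy here is an electronic energy at ωB97M-V/def2-TZVP on geometries from B3LYP-D3(BJ)/def2-SVP in the gas phase, and a barrier is counted from the separated molecules.

With that fixed, the saddle point stands at a barrier of 13.3 kcal/mol in electronic energy above the separated molecules at ωB97M-V/def2-TZVP//B3LYP-D3(BJ)/def2-SVP in the gas phase.

Next, the zero. From where else can I count? I take the second starting point, and the same saddle point gives a barrier of 18.8 kcal/mol in electronic energy above the complex of the two partners at ωB97M-V/def2-TZVP//B3LYP-D3(BJ)/def2-SVP in the gas phase. One saddle point, two starting points, both numbers valid.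

How far apart do the two zeros lie at the level of the geometries? There, counted from the complex of the two partners the barrier in electronic energy at B3LYP-D3(BJ)/def2-SVP in the gas phase is 8.2 kcal/mol higher than counted from the separated molecules. Keep basis-set superposition in mind: with a double-zeta basis, partners that sit close use each other's basis functions, so the complex and the saddle point both come out a few kcal/mol too low relative to the separated molecules.

Now I go back to the separated molecules and keep the geometries. I change only the level. Side by side, on the geometries optimised at B3LYP-D3(BJ)/def2-SVP, the saddle point's and those of the minima on both sides, the barrier in electronic energy above the separated molecules in the gas phase comes to 8.3 kcal/mol at B3LYP-D3(BJ)/def2-SVP, 6.8 kcal/mol at B3LYP-D3(BJ)/6-31G(d), 11.4 kcal/mol at PBE0-D3(BJ)/def2-TZVP, 13.8 kcal/mol at ωB97X-D/6-311+G(d,p) and 13.3 kcal/mol at ωB97M-V/def2-TZVP.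

What is each shift against the level of the geometries? I take them one at a time. For the other small basis, set against B3LYP-D3(BJ)/def2-SVP, B3LYP-D3(BJ)/6-31G(d)//B3LYP-D3(BJ)/def2-SVP lowers the barrier, counted from the separated molecules, by 1.4 kcal/mol, both in electronic energy in the gas phase. I move on to the next functional: set against B3LYP-D3(BJ)/def2-SVP, PBE0-D3(BJ)/def2-TZVP//B3LYP-D3(BJ)/def2-SVP raises the barrier, counted from the separated molecules, by 3.1 kcal/mol, both in electronic energy in the gas phase. One shift remains: set against B3LYP-D3(BJ)/def2-SVP, ωB97X-D/6-311+G(d,p)//B3LYP-D3(BJ)/def2-SVP raises the barrier, counted from the separated molecules, by 5.5 kcal/mol, both in electronic energy in the gas phase.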